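Begin at the reactant end of the path, before any bond has started to change, with the reaction as drawn: `COC(=O)[CH:2]=[N+:9]=[N-:8].c1coc([C:3]#[N:5])n1>>COC(=O)[C@@H:2]1[N:9]=[N:8][N:5]=[C:3]1c1ncco1`. The step drawn here, read from left to right, is a 1,3-dipolar cycloaddition of a diazo compound to a nitrile.

What do you have at this end? Two separate molecules. The diazo compound is methyl diazoacetate, `COC(=O)[CH:2]=[N+:9]=[N-:8]`. Its three reacting atoms run in a chain, C2, N9, N8: C2 is double-bonded to N9, and N9 is double-bonded to N8. N9 carries the formal plus charge and N8 the formal minus charge. What sits on C2? One hydrogen and the methyl ester group, joined through its carbonyl carbon.

Now the partner. The nitrile is `[N:5]#[C:3]c1ncco1`. Its two reacting atoms are C3 and N5, joined by a triple bond. N5 is the terminal nitrogen and bears no further group. And C3? It bears an oxazole ring, a five-membered ring of three carbons, one oxygen and one nitrogen. The ring is attached through its carbon that stands between the ring oxygen and the ring nitrogen.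

What has to happen to reach the product, `COC(=O)[C@@H:2]1[N:9]=[N:8][N:5]=[C:3]1c1ncco1`? Two bonds form. C2-C3 is a new carbon-carbon bond, and it joins the carbon with the ester group to the carbon with the oxazole ring. N8-N5 is a new nitrogen-nitrogen bond. C2-N9 drops to a single bond. C3-N5 drops to a double bond. Does anything break outright? No: every atom of both molecules stands in the product.

Follow the new ring round with your finger. C2 is singly bonded to N9, N9 doubly to N8, N8 singly to N5, N5 doubly to C3, and C3 singly to C2. That makes five ring atoms, three nitrogens and two carbons, and the drawing shows no formal charges. What stands on this ring? C2 still bears its hydrogen and the methyl ester group, and it is drawn as a stereocentre. C3 still bears the oxazole ring.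

You now have both ends of the path in front of you. Where between them does the saddle point lie, and where does that place this step among others of its class?

Energies are electronic, at B3LYP-D3(BJ)/def2-SVP in the gas phase, counted from the complex of the two partners; how far a bond has come means the share made of its change in Wiberg bond order between the path's two ends. The barrier comes to 26.4 kcal/mol, the reaction energy to -0.4 kcal/mol. The saddle point has C2-C3 at 1.96 Å (bond order 0.46) and N8-N5 at 2.26 Å (bond order 0.30). There the two forming bonds have come 37% of their way on the mean; in its class, 53 steps computed alike, the median is 33% and eight of ten lie between 28% and 37%: this step lies at the upper edge of that span, within a point of its end. Cut in two at their median reaction energy, -10.0 kcal/mol, these steps part so: the more downhill half has its saddle points at a median of 31%, the other half at 36%: in this class the bonds have come less far at the saddle points of the more downhill steps; this step is of the less downhill half. Taken class by class, 154 classes computed alike: the classes' saddle points lie at a median of 26% in the third with the most downhill median reaction energies (-108.0 kcal/mol to -35.0 kcal/mol), 39% in the middle third, 51% in the third at the uphill end (-10.0 kcal/mol to +38.3 kcal/mol); this step's class, at -10.0 kcal/mol, belongs to the last third; for related steps textbooks know this direction, the more downhill the earlier the saddle point, as the Hammond postulate. In 55 of every 100 steps of this step's class the bond that stands in C2-C3's place is further along at the saddle point than the one in N8-N5's, in 0 the other way round; in 45 the two are level or no call can be made; in this step C2-C3 is the further along. In this step's class the bonds have come within 5 points of the class's median in eight of ten or more of the steps: so much to allow for on a next step of the class; less far the more downhill that next step is.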